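I read the drawing before anything else. `CC(=O)[C:9]#[N+:1][S-:5].CC[C:6]#[C:8]C(=O)OC>>CC[c:6]1[s:5][n:1][c:9](C(C)=O)[c:8]1C(=O)OC` On the left, C9 carries an acetyl group and is triple-bonded to N1. N1 carries the formal plus charge. S5 hangs on N1 and carries the formal minus charge. So the chain runs C9, N1, S5, with N1 in the middle. In the alkyne, C6 carries an ethyl group and C8 carries a methyl ester group. C6 and C8 are joined by the triple bond. That is what the left side gives me.

Now the right side. The product has one five-membered ring. Its ring atoms are S5, N1, C9, C8 and C6. The acetyl group stays on C9, the ester group stays on C8, and the ethyl group stays on C6. Both formal charges are gone. Every heavy atom of the left side stands on the right side, and no hydrogen moves. C9-C8 forms. S5-C6 forms. Those are the two new bonds, and each joins an end of the chain to an end of the alkyne. The triple bonds C9-N1 and C8-C6 both stand inside the ring on the right. That settles the bookkeeping.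

As drawn, from left to right, this step is a 1,3-dipolar cycloaddition of a nitrile sulfide to an alkyne.

Now I want numbers. I fix the terms before I use any. What follows is electronic energy at B3LYP-D3(BJ)/def2-SVP in the gas phase wherever nothing else is named, with each barrier counted from the complex of the two partners. The charges are IAO charges and the bond orders are of Wiberg's kind, in the IAO basis.

How high is the climb? The climb comes out as a barrier in electronic energy above the complex of the two partners at B3LYP-D3(BJ)/def2-SVP in the gas phase that comes to 14.1 kcal/mol. Beside it stands a barrier in electronic energy above the complex of the two partners at ωB97M-V/def2-TZVP//B3LYP-D3(BJ)/def2-SVP in the gas phase that comes to 14.2 kcal/mol.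

How many stages does the path have? The path runs in one stage. Where does the transition state lie? The transition state lies at 22% of the stretch of the path in which the bonds change. And how far have the bond changes come there? Judged by how far the bond changes have come, the transition state is early.

I look at C9 and C8 there, then at S5 and C6. 22% into the stretch of the path in which the bonds change, the electronic energy at B3LYP-D3(BJ)/def2-SVP in the gas phase stands at 14.1 kcal/mol above the complex of the two partners; C9-C8 is 2.28 Å long (bond order 0.22), S5-C6 is 2.76 Å long (0.22).

Do C9-C8 and S5-C6 change together or one after the other? S5-C6 and C9-C8 are about equally far along at the transition state.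

I stay with C9-C8 and S5-C6 and move on along the path. 99% into the stretch of the path in which the bonds change, the electronic energy at B3LYP-D3(BJ)/def2-SVP in the gas phase stands at 52.7 kcal/mol below the complex of the two partners; C9-C8 is 1.47 Å long (bond order 1.16), S5-C6 is 1.84 Å long (1.12). At 99% of that stretch the path is not yet at its end: the energy there lies 21.9 kcal/mol above the minimum at the product end of the path. Over the whole step the calculation finds a reaction energy of -74.6 kcal/mol in electronic energy between the minima at the two ends of the path at B3LYP-D3(BJ)/def2-SVP in the gas phase. On the same geometries the more reliable ωB97M-V/def2-TZVP gives this step a reaction energy of -84.8 kcal/mol.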